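`C[C:3]#[N+:4][N-:2][C:1](c1ccccc1F)=[CH2:9]`

The bond that has to be made is C3-C9, in the reaction `C[C:3]#[N+:4][N-:2][C:1](c1ccccc1F)=[CH2:9]>>C[C:3]1=[N:4][N:2]=[C:1](c2ccccc2F)[CH2:9]1`. As drawn, from left to right, this step is a 1,5-electrocyclisation of an N-vinyl nitrile imine. The reactant is an open chain, neutral overall, with formal charges on two adjacent nitrogen atoms: plus on N4 and minus on N2. C3 carries a methyl group and is tied to N4 by a triple bond. C1, bonded to N2, carries an ortho-fluorophenyl group and is tied by a double bond to C9, the terminal methylene carbon of the vinyl unit. The product is a neutral five-membered ring of two adjacent nitrogen atoms and three carbon atoms. Its new bond, C3-C9, is a carbon-carbon single bond between the methyl-bearing carbon and the former vinyl terminus. Nothing has to be broken outright: each pair of atoms bonded in the reactant is still bonded in the product, and the remaining changes are changes of drawn bond order. C3-N4 gives up one of its three bonds and stands as a double bond in the ring. C1-C9 drops to a single bond. N2-C1 rises to a double bond. On the product side the formal charges on N2 and N4 are gone. Both reaction energies are differences between the reactant and the product, each at its lowest located minimum, product side less reactant side; in this class one molecule becomes another; geometries, harmonic frequencies and energies are all computed at B3LYP-D3(BJ)/def2-SVP in the gas phase. For this step the calculation gives a reaction energy of -43.2 kcal/mol in electronic energy and of -41.7 kcal/mol with zero-point energy: its correction is +1.5 kcal/mol. Every vibration keeps some energy even at absolute zero, its zero-point energy; as many molecules leave as entered, and what changes is how stiff the vibrations are. Leaving the class aside and counting all 14,077 computed steps in which one molecule becomes another, none larger than 26 non-hydrogen atoms, the corrections have their median at 0.0 kcal/mol; -0.9 kcal/mol to +1.8 kcal/mol holds four in five; a step of an unknown class can go by its electronic reaction energy alone, give or take 1.8 kcal/mol. In this one class 133 steps are counted: median correction +1.5 kcal/mol, four fifths of them between +1.2 kcal/mol and +1.7 kcal/mol; this step's own correction lies inside that range. On a further step of the class the estimate of the reaction energy with zero-point energy is its electronic reaction energy plus 1.5 kcal/mol, give or take 0.3 kcal/mol, that range's farthest reach from its median; neither margin says how accurate a reaction energy is at this level: each measures the spread of the correction. Here the rule by the count of molecules leaves -43.2 kcal/mol as it stands, and the calculation gives -41.7 kcal/mol: a gap of 1.5 kcal/mol, inside that rule's margin of 1.8 kcal/mol. The class's rule on this step: -43.2 kcal/mol plus 1.5 kcal/mol gives -41.7 kcal/mol, which is the computed value to the tenth; on this step the class's rule is the closer of the two. With the geometries unchanged, a better level, ωB97M-V/def2-TZVP, gives this step an electronic reaction energy of -53.9 kcal/mol.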